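`C[S:5]Cc1c(F)c(F)c(F)c(F)c1F.COC(=O)[CH2:8][Cl:3]`

Read off the drawing, S5 carries a methyl group and a methylene group that links it to a ring bearing five fluorine atoms. C8 carries Cl3 and stands next to the carbonyl carbon of the ester group. The reaction as drawn is `C[S:5]Cc1c(F)c(F)c(F)c(F)c1F.COC(=O)[CH2:8][Cl:3]>>COC(=O)[CH2:8][S@@+:5](C)Cc1c(F)c(F)c(F)c(F)c1F.[Cl-:3]`. As drawn, from left to right, this step is a bimolecular alkylation of a sulfide by an alkyl halide to a sulfonium salt. Neutral partners stand on the left of the arrow, and the right side holds a cation, with three carbon groups on S5, and a chloride anion. S5-C8 forms and C8-Cl3 breaks.

From these structures alone, the forecaster reasoned that the five fluorine atoms would pull electron density away from the sulfur and leave its lone pairs less available. It thought the sulfonium being formed would be less well stabilised as well. The forecaster expected the ester carbonyl next to C8 to activate a backside displacement. The forecaster judged that these opposing groups would set the height of the barrier. The forecaster pictured one concerted displacement at C8, in a single stage. The forecaster reasoned that C8-Cl3 would change before S5-C8 because that bond would be long and charge on chlorine would build first. The forecaster thought that ions formed from neutral partners would push the transition state toward the product side, and it reasoned that the carbonyl would hold it near the middle.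

Turning to the calculation, the level is B3LYP-D3(BJ)/ma-def2-SVP (with p functions on hydrogen) in a conductor-like polarizable continuum model of acetonitrile and the energies are given in electronic energy, unless something else is named; a barrier is counted from the complex of the two partners; the geometries were optimised in that medium too. The bond orders are of Wiberg's kind, in the IAO basis and the charges are IAO charges.

For S5-C8 and C8-Cl3, 1% into the stretch of the path in which the bonds change, the electronic energy at B3LYP-D3(BJ)/ma-def2-SVP (with p functions on hydrogen) in a conductor-like polarizable continuum model of acetonitrile stands at 3.8 kcal/mol above the complex of the two partners; S5-C8 is 2.88 Å long (bond order 0.05), C8-Cl3 is 1.89 Å long (0.89). Where does the transition state lie? The transition state comes at 48% of the stretch of the path in which the bonds change. For S5-C8 and C8-Cl3 at that point, 48% into the stretch of the path in which the bonds change, the electronic energy at B3LYP-D3(BJ)/ma-def2-SVP (with p functions on hydrogen) in a conductor-like polarizable continuum model of acetonitrile stands at 15.1 kcal/mol above the complex of the two partners; S5-C8 is 2.42 Å long (bond order 0.42), C8-Cl3 is 2.36 Å long (0.43). The point at 48% of that stretch is not the path's end: its energy stands 22.3 kcal/mol above the minimum at the product end of the path. The step as a whole carries a -7.2 kcal/mol reaction energy in electronic energy between the minima at the two ends of the path at B3LYP-D3(BJ)/ma-def2-SVP (with p functions on hydrogen) in a conductor-like polarizable continuum model of acetonitrile.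

How high is the barrier? The computed value is a 23.7 kcal/mol barrier in electronic energy above the complex of the two partners at ωB97M-V/def2-TZVP//B3LYP-D3(BJ)/ma-def2-SVP (with p functions on hydrogen) in a conductor-like polarizable continuum model of acetonitrile. The path's own figure is a 15.1 kcal/mol barrier in electronic energy above the complex of the two partners at B3LYP-D3(BJ)/ma-def2-SVP (with p functions on hydrogen) in a conductor-like polarizable continuum model of acetonitrile. The blind forecast of 20.0 kcal/mol for the barrier in electronic energy above the complex of the two partners at B3LYP-D3(BJ)/ma-def2-SVP (with p functions on hydrogen) in a conductor-like polarizable continuum model of acetonitrile was 4.9 kcal/mol too high. As to the sequence of the bond changes, the blind forecast that C8-Cl3 would change before S5-C8 along the path has the numbers leaning for it: the bond orders put C8-Cl3 ahead, though the lead is not wide enough on every measure for a firm call. On the place of the saddle point, the blind forecast that the transition state would be central holds: judged by how far the bond changes have come at the transition state, 50% on average (under 40% early, over 60% late), the transition state is central; the per cent of the stretch says where it lies on the way, which is another measure. The blind forecast that the path would run in one stage holds: along the path the bonds change in one stage.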